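Which groups sit on the reacting atoms of `COC(=O)c1ccc([N:8]2[CH2:4][CH2:1][C:6]2=O)cc1>>COC(=O)c1ccc([N:8]=[C:6]=O)cc1.[CH2:4]=[CH2:1]`? N8 is the amide nitrogen of a four-membered ring, and outside that ring it bears an aryl group: a benzene ring with a methyl ester group para to N8. C6, its neighbour in the ring, is the carbonyl carbon and bears the exocyclic oxygen. C4 and C1 are methylene carbons, each with two hydrogens and no other substituent. C4 is joined to N8 and C1 is joined to C6, and the bond between C1 and C4 closes the ring.

The step drawn here, read from left to right, is a [2+2] cycloreversion of a beta-lactam to an alkene and an isocyanate.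

Which bonds are lost, and how many molecules come out? C1-C6 breaks and C4-N8 breaks. These two bonds share no atom, and they lie on opposite sides of the ring of `COC(=O)c1ccc([N:8]2[CH2:4][CH2:1][C:6]2=O)cc1`. The four ring atoms part into two pairs, C1 with C4 and N8 with C6, and one molecule gives two.

What is new in each product? C1-C4 rises to a double bond, and the two methylene ends make up ethene, `C=C`. N8-C6 rises to a double bond in `COC(=O)c1ccc([N:8]=[C:6]=O)cc1`. N8 now bears the aryl group and C6 alone, and C6 stands between two double bonds, one to N8 and one to its oxygen.

Counted from the reactant at its lowest located minimum: electronic energies, gas phase, geometries from B3LYP-D3(BJ)/def2-SVP throughout.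

At B3LYP/def2-SVP this step's barrier is 58.2 kcal/mol, at B3LYP-D3(BJ)/def2-SVP 58.5 kcal/mol: a move by +0.3 kcal/mol. Of its class 43 steps are computed alike: for them that move has a median of 0.0 kcal/mol, and eight of ten lie between -0.4 kcal/mol and +0.3 kcal/mol: this step lies at the upper edge of that span. The class's median move is small, 0.0 kcal/mol, so it is the allowance that counts; what carries over to a next step computed alike is the barrier at B3LYP/def2-SVP plus the class's median, with an allowance of 0.4 kcal/mol, as an estimate of the barrier at B3LYP-D3(BJ)/def2-SVP: it held in eight of ten or more of these steps. Left as it stands, this step's 58.2 kcal/mol at B3LYP/def2-SVP lies 0.3 kcal/mol from its barrier at B3LYP-D3(BJ)/def2-SVP; adding the median gives 58.2 kcal/mol and leaves 0.3 kcal/mol: within the allowance. The 43 steps counted include this step.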